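A: Take the groups in `Fc1ccc([C:1]#[N+:2][CH-:6][C:7]2=[C:3]([CH3:10])CCC2)cc1` as drawn. C1 carries a fluorophenyl ring and is triply bonded to a positive N2. N2 is joined to C6, which bears the negative charge. C6 sits on C7, C7 is double-bonded to C3, and C3 carries the methyl carbon C10, which holds H10. That double bond lies in a five-membered ring.

B: And the whole change?

A: The step as drawn is `Fc1ccc([C:1]#[N+:2][CH-:6][C:7]2=[C:3]([CH3:10])CCC2)cc1>>Fc1ccc(/[CH:1]=[N:2]/[CH:6]=[C:7]2/CCC[C:3]2=[CH2:10])cc1`.

B: How would you name it?

A: As drawn, from left to right, this step is a [1,6] shift of hydrogen from a methyl group, cis to the dipole on the far carbon of the vinyl group, to the nitrile carbon of a C-vinyl nitrile ylide, giving a 2-azatriene.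

B: Which bonds must change?

A: H10-C1 forms and H10-C10 breaks. C10-C3 rises to a double bond, C3-C7 drops to a single bond, C7-C6 rises to a double bond, and C1-N2 drops from a triple to a double bond.

B: Where does H10 stand at the saddle point?

A: The optimised saddle point has a single imaginary frequency of 1191i cm-1 and shows 1.42 Å for H10-C1 and 1.31 Å for H10-C10 at the transition state. The two ends of the path have H10-C10 at 1.10 Å at the reactant end of the path and H10-C1 at 1.11 Å at the product end of the path.

B: How far has each bond come?

A: The bond orders are of Wiberg's kind, in the IAO basis and the charges are IAO charges, at B3LYP-D3(BJ)/def2-SVP. The calculation finds an H10-C1 bond order of 0.40 at the transition state and an H10-C10 bond order of 0.53. H10-C1 stands at 44% of its change in bond order, and H10-C10 stands at 45% of its change in bond order. H10-C10 and H10-C1 are about equally far along at the transition state.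

B: And the carbon framework at that point?

A: It has a C10-C3 bond order of 1.25 at the transition state, a C7-C6 bond order of 1.28 and a C3-C7 bond order of 1.49.

B: Where does the saddle point lie between the two ends?

A: The transition state is central, and along the path the bonds change in one stage.

B: What charge does H10 carry on its way across?

A: The computed values are a charge of 0.13 e on H10 at the reactant end of the path and a charge of 0.13 e on H10 at the transition state.

B: How high is the climb?

A: The level is ωB97M-V/def2-TZVP//B3LYP-D3(BJ)/def2-SVP in the gas phase, the energies are given in enthalpy and a barrier is counted from the minimum at the reactant end of the path, unless something else is named. On that footing the step has a barrier of 13.1 kcal/mol at ωB97M-V/def2-TZVP//B3LYP-D3(BJ)/def2-SVP in the gas phase, in enthalpy, above the minimum at the reactant end of the path.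

B: And where does it end?

A: The path closes with a reaction energy of -22.8 kcal/mol at ωB97M-V/def2-TZVP//B3LYP-D3(BJ)/def2-SVP in the gas phase, in enthalpy, between the minima at the two ends of the path.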